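Notes to self on one step. The groups on the reacting atoms, as drawn: `c1cccc2c([C@H]3N(N=C(O3)c3ccncc3)C(=O)/[CH:2]=[CH:3]\c3ccc(O)cc3)c[nH]c12.[cH:6]1o[cH:7][cH:5][cH:4]1>>c1cc2c([C@@H]3OC(=NN3C([C@@H:2]3[C@@H:6]4O[C@H:7]([C@@H:3]3c3ccc(cc3)O)[CH:5]=[CH:4]4)=O)c3ccncc3)c[nH]c2cc1`.

C2 and C3 are the two alkene carbons. C2 bears the carbonyl group and C3 bears the para-hydroxyphenyl group, and the two groups are drawn cis across the alkene. The carbonyl carbon is attached to a nitrogen, and that nitrogen sits in a five-membered ring with a second nitrogen and an oxygen. In the furan, C6 and C7 are the carbons next to the ring oxygen, and each carries one hydrogen. C4 and C5 are the other two ring carbons.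

Two bonds form: C3-C7 and C2-C6. C2-C3, C7-C5 and C4-C6 each drop to a single bond, and C5-C4 rises to a double bond. The reaction is a Diels-Alder reaction.

The forecaster reasoned that the furan would be a reluctant diene. It reasoned that a single acyl group would be only a moderate activator of the alkene. The forecaster expected the hydroxyphenyl group on C3 to weaken the alkene as an acceptor. The forecaster inferred its barrier estimate from these costs. The forecaster expected both new bonds to form unequally at the transition state. It reasoned that the acyl group would polarise the alkene and make C3 the electrophilic end. C3-C7 should then be the shorter of the two and C2-C6 the longer. The forecaster expected the aryl group on C3 to temper that difference. Behind both geometries and energies stands OrbMol v2, which is a neural network potential. The potential was built to copy ωB97M-V/def2-TZVPD. A small network taught on similar steps at the potential's target DFT level corrected geometries and energies alike.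

Now the saddle point itself. GFN2-xTB provided the Wiberg bond orders and the charges. The two new bonds have lengths of 2.02 Å for C3-C7 and 2.20 Å for C2-C6 at the saddle point. The guess of 2.10 Å for C3-C7 lay 0.08 Å too long. The guess of 2.28 Å for C2-C6 lay 0.08 Å too long.

Next, the bond orders, with the new bonds listed alongside the old alkene bond: C3-C7 with a bond order of 0.42, C2-C6 with a bond order of 0.31 and C2-C3 with a bond order of 1.38. Around the furan ring come C7-C5 with a bond order of 1.28, C5-C4 with a bond order of 1.56 and C4-C6 with a bond order of 1.31. In the product the new bonds have C3-C7 of length 1.56 Å at the product end and a C2-C6 distance of 1.55 Å at the path's end.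

And the charge between the two partners? The furan has given up electron density at the transition state, and the substrate has taken up electron density at the saddle point.

Now the energy. The zero is the complex of both partners, in gas-phase electronic energy. This step has a barrier of 28.3 kcal/mol. The blind guess of 27.0 kcal/mol for the barrier was 1.3 kcal/mol too low. The step as a whole comes with a -10.0 kcal/mol reaction energy between the two end minima. A single arrangement and conformer of the partners was followed, and a lower one is not ruled out. The carbonyl group on the alkene lies away from the diene (exo), and the other approach is not told here.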